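`[CH:3]#[N+:7][CH2-:4].CC(C)C[CH:2]=[C:6](C)C>>CC(C)C[C@@H:2]1[CH2:4][N:7]=[CH:3][C:6]1(C)C`

`[CH:3]#[N+:7][CH2-:4].COC(OC)[CH:2]=[C:6](C)C>>COC(OC)[C@@H:2]1[CH2:4][N:7]=[CH:3][C:6]1(C)C`

Read from left to right, both reactions drawn here are of one class: each is a 1,3-dipolar cycloaddition of a nitrile ylide to an alkene.

The single change between the two structures is on C2: the isobutyl member carries an isobutyl group there, a branched group of four carbons joined through its methylene carbon, and the dimethoxymethyl member carries a dimethoxymethyl group, one carbon bearing a hydrogen and two methoxy groups. C2 is an alkene carbon and one of the atoms that gain a new bond, so the changed group stands directly on a reacting atom. Everything else is common to both members. In the alkene, C2 is double-bonded to C6; C2 holds one hydrogen besides the changed group, and C6 holds two methyl groups. The other partner is the same small molecule in both reactions: C3 carries a hydrogen and is triply bonded to the positively charged N7, and N7 is joined to C4, a methylene carbon with the negative charge as drawn. Two bonds form, C3-C6 and C4-C2, and no bond breaks. C6-C2 drops to a single bond, and C3-N7 drops from a triple to a double bond. The products are cyclic imines: each is an uncharged five-membered ring with one nitrogen and a carbon-nitrogen double bond.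

The barriers are given in electronic energy, in the gas phase; each structure is the one optimised at B3LYP-D3(BJ)/def2-SVP, whatever the level of its energy; for either member a barrier is the height above the separated molecules; no lower barrier is named where the two lie within 1.0 kcal/mol.

The isobutyl member's barrier stands at 9.6 kcal/mol and the dimethoxymethyl member's at 5.2 kcal/mol at B3LYP-D3(BJ)/def2-SVP; the dimethoxymethyl member's is the lower by 4.4 kcal/mol.

At ωB97M-V/def2-TZVP the calculation gives 11.9 kcal/mol for the isobutyl member and 7.6 kcal/mol for the dimethoxymethyl member; the dimethoxymethyl member's is the lower by 4.3 kcal/mol.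

Going from B3LYP-D3(BJ)/def2-SVP to ωB97M-V/def2-TZVP, the barrier of the isobutyl member moves by +2.3 kcal/mol, that of the dimethoxymethyl member by +2.4 kcal/mol; the gap between the two, counted as the dimethoxymethyl member's barrier less the isobutyl member's, changes from -4.4 kcal/mol to -4.3 kcal/mol, by 0.1 kcal/mol.

With 128 pairs of 130 reactions of this class counted, a gap moves by 0.2 kcal/mol in the median where a barrier moves by 2.9 kcal/mol (sizes alone), and by 0.6 kcal/mol or less in eight pairs of ten; of the 94 pairs with a called gap at B3LYP-D3(BJ)/def2-SVP the order is the same at ωB97M-V/def2-TZVP for 93, the other way round for none and too close to call for 1; this pair is one of those counted.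

Should a further pair of this class come up, the gap at B3LYP-D3(BJ)/def2-SVP carries over to ωB97M-V/def2-TZVP as it is, within 0.6 kcal/mol in eight cases of ten; the barriers themselves move at least twice as far: 2.9 kcal/mol in the median against 0.2 kcal/mol; none of these numbers says how accurate either level is.

Worked on this pair: a move of 0.1 kcal/mol, within the allowance of 0.6 kcal/mol; the dimethoxymethyl member has the lower barrier at B3LYP-D3(BJ)/def2-SVP and at ωB97M-V/def2-TZVP alike: the order holds.

How often such an estimate holds was counted on some computed cases of the class; for further cases it may hold less often.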